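State which bonds change in `C[N:4](C)[CH:6]1C[CH2:9][CH:7]1N>>C[N:4](C)[CH:7](N)[CH:6]1C[CH2:9]1`, in what sequence, and how high the barrier is.

At the reactant end of the path stands `C[N:4](C)[CH:6]1C[CH2:9][CH:7]1N`, a four-membered carbon ring made of C6, C7, C9 and one unlabelled methylene carbon. C6 carries the dimethylamino group through N4, C7 carries the amino group, and C9 is a methylene end of the ring. At the product end stands `C[N:4](C)[CH:7](N)[CH:6]1C[CH2:9]1`. There N4 sits on C7, next to the amino group, and C6, C9 and the unlabelled carbon make up a three-membered ring. The two methyl groups stay on N4, and the unlabelled carbon stays bonded to C6 and to C9. Reading the two structures side by side, N4 moves from C6 to C7 while C9 moves from C7 to C6. Four bonds are involved: C6-N4 breaks, C7-C9 breaks, C6-C9 forms and C7-N4 forms.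

For the numbers along the way, energies are given in electronic energy at B3LYP-D3(BJ)/def2-SVP in the gas phase, unless something else is named, and a barrier is counted from the minimum at the reactant end of the path. For the bonds, the bond orders are of Wiberg's kind, in the IAO basis.

The bonds to look at on the climb are C7-C9 and C6-N4, the two that break, beside C6-C9 and C7-N4, the two that form. 24% into the stretch of the path in which the bonds change, the electronic energy at B3LYP-D3(BJ)/def2-SVP in the gas phase stands at 57.4 kcal/mol above the minimum at the reactant end of the path; C6-C9 is 2.34 Å long (bond order 0.03), C7-N4 is 2.32 Å long (0.08), C7-C9 is 2.42 Å long (0.63), C6-N4 is 1.49 Å long (0.96).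

Where does the transition state lie? The transition state lies at 55% of the stretch of the path in which the bonds change. The calculation puts the climb to this point at a barrier of 85.9 kcal/mol in electronic energy above the minimum at the reactant end of the path at B3LYP-D3(BJ)/def2-SVP in the gas phase. Beside it stands a barrier of 94.8 kcal/mol in electronic energy above the minimum at the reactant end of the path at ωB97M-V/def2-TZVP//B3LYP-D3(BJ)/def2-SVP in the gas phase.

How far have the four bonds come at this point? The four forming and breaking bonds have made 51% of their change in bond order at the transition state, on average: by that measure (under 40% early, over 60% late) it is central; where it lies on the way, in per cent of the stretch, is another measure. Which of the two new bonds, C6-C9 or C7-N4, has come further? C6-C9 and C7-N4 are about equally far along at the transition state. And how do the breaking bonds stand against them? At the transition state, C7-C9 is further along than C6-C9, and C6-N4 is further along than C7-N4 at the transition state.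

Do the four bonds change together or one after the other? Along the path C7-C9 changes before C7-N4, and along the path C6-N4 changes before C7-N4. For the breaking bonds, C7-C9 reaches half of its change at 36% of the stretch of the path in which the bonds change, and C6-N4 reaches half of its change at 52% of that stretch. For the new bonds, C6-C9 reaches half of its change at 62% of that stretch, and C7-N4 reaches half of its change at 69% of that stretch. The path runs in one stage.

Beyond the transition state, the bonds to look at are the new ones, C6-C9 and C7-N4. 97% into the stretch of the path in which the bonds change, the electronic energy at B3LYP-D3(BJ)/def2-SVP in the gas phase stands at 31.9 kcal/mol above the minimum at the reactant end of the path; C6-C9 is 1.53 Å long (bond order 0.95), C7-N4 is 1.79 Å long (0.75), C7-C9 is 2.69 Å long (0.01), C6-N4 is 2.32 Å long (0.02). At 97% of that stretch the path is not yet at its end: the energy there lies 34.2 kcal/mol above the minimum at the product end of the path. The calculation finds a reaction energy of -2.3 kcal/mol in electronic energy between the minima at the two ends of the path at B3LYP-D3(BJ)/def2-SVP in the gas phase.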